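Start with what stays the same on both sides of the step: the drawing itself, identical at start and end, `c1c[c:7]([CH3:8])[c:2](-[n:9]2[c:4]([CH3:1])cn([c:5]2=[S:10])C(c2cccc(C)c2)=O)[cH:3]c1`. No bond forms or breaks: this is a rotation about the bond linking two aromatic rings, through the plane. The moving part is N9-C2, the link from the ring with the thione to the tolyl ring. Which atoms guard that link? Of the four atoms beside the axis, C4 bears a methyl group, C5 bears a sulfur substituent, C7 bears a methyl group and C3 bears a hydrogen. And as the rings pass each other? In the flat form C4 lines up with C3, and C5 with C7. Only this passage was computed, not the one that brings C4 past C7. Here is where the numbers come from. Both energies and geometries were produced by a neural network potential named OrbMol v2.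

The forecaster saw N9 flanked by C5 with its thione sulfur S10 and by C4 with its methyl group, faced by an aryl ring with a methyl group on C7 and a bare H3 on C3, and judged the crowding to be heavy on both sides. At the start the rings were expected to sit almost perpendicular, for N9 had already committed its lone pair to the thione and the ring, which left little to gain from conjugation across the bond, and only the uneven aryl ring tilted them a little from square. In the flat form the forecaster picked the C7 methyl group sliding past S10 as the costly contact, since sulfur was bulky and the carbon-sulfur bond projected it toward the aryl ring, while H3 merely brushed past the C4 methyl group. Some relief was allowed for, as the five-membered ring splayed its outer angles and the transition state could bend at N9 and twist a little out of plane. The acyl group on the far nitrogen was dismissed as remote. Taken together, this pointed to a substantial barrier, the kind that belongs to a slowly turning axis.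

Now turn to the calculation. The angle between the two ring planes moves from about 85° through 9° at the transition state to about 80°. The guess for the twist at the start, 84°, lay about 1° too narrow. At the transition state the dihedral angle C4-N9-C2-C7 comes to 178°. Where C4 passes C3, the nearest approach is H1···H3 at 1.88 Å. What does the sulfur side do? Where C5 passes C7, S10···H8 closes to 2.62 Å at the transition state. And the axis itself? N9-C2 measures 1.45 Å at the saddle point, against 1.43 Å in the first minimum and 1.43 Å in the second minimum. The angle N9-C2-C7 is 119° in the first minimum, 129° at the transition state and 119° in the second minimum. The potential stands in for ωB97M-V in def2-TZVPD. You now reach the energies. Counting starts at the first minimum, in gas-phase electronic energy, save where noted. You face a climb of 34.1 kcal/mol in electronic energy to the saddle point. A single initial conformer stands behind the barrier. The same passage carries a barrier of 35.7 kcal/mol in free energy at 298 K, Grimme's treatment of low modes. Now the verdict: for the barrier in electronic energy the guess stood at 23.0 kcal/mol, 11.1 kcal/mol too low. And the balance of the step? End minus start comes to 0.0 kcal/mol in electronic energy, and the two count as level. The free energy of the step at 298 K comes to -0.1 kcal/mol.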